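Let us read `CC1(C)[C@@H](Cl)[C@H:5]2[CH:3]=[CH:1][C@@H:4]1[C:9](=O)[O:7]2>>O=[C:9]=[O:7].CC1(C)[C@@H](Cl)[CH:5]=[CH:3][CH:1]=[CH:4]1` atom by atom and see what sits on the reacting atoms. This is the chloro member, and its reactant is `CC1(C)[C@@H:4]2[CH:1]=[CH:3][C@@H:5]([O:7][C:9]2=O)[C@@H]1Cl`. The carbon ring has six members, and a lactone bridge of two atoms spans it. C4 carries C9, the carbonyl carbon of the bridge, and C5 carries O7, the ring oxygen of the bridge. Next to C4 stands the carbon with two methyl groups, and next to C5 stands the carbon that bears the chlorine. As drawn, C4-C9 and C5-O7 break, which frees carbon dioxide, `O=[C:9]=[O:7]`, and leaves the diene `CC1(C)[CH:4]=[CH:1][CH:3]=[CH:5][C@@H]1Cl`. In the drawn product C4-C1 and C3-C5 rise to double bonds, C1-C3 drops to a single bond, and O7-C9 rises to a double bond.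

Now we make one change on the board. In `CC1(C)[C@@H:4]2[CH:1]=[CH:3][C@@H:5]([O:7][C:9]2=O)[C@@H]1C=O` a formyl group takes the place of the chlorine, and everything else stays as drawn. The changed group stands next to a reacting atom, on the carbon beside C5, and that carbon itself gains and loses no bond.

We can set out what a forecaster made of the structures alone. The forecaster reasoned that C5 would take on partial positive charge as C5-O7 stretched. It argued that a group draining electrons from the neighbouring carbon would raise the barrier. The formyl group was expected to drain density from that position. Chlorine was mistakenly taken to withdraw less strongly, though on a saturated carbon it is the stronger inductive withdrawer of the two, and was expected to offer weak stabilisation of that positive centre. The forecaster concluded that the chloro member would have the lower barrier. It reasoned that the effect would be damped because the group stood one bond removed from the reacting atoms.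

Now the energies. What follows is electronic energy at ωB97M-V/def2-TZVP on geometries from B3LYP-D3(BJ)/def2-SVP in the gas phase wherever nothing else is named, with each barrier counted from the reactant at its lowest located minimum. The blind forecast that the chloro member would have the lower barrier holds: the barrier in electronic energy above the reactant at its lowest located minimum at ωB97M-V/def2-TZVP//B3LYP-D3(BJ)/def2-SVP in the gas phase for the formyl member, 41.0 kcal/mol, is higher than that for the chloro member, 39.3 kcal/mol. As a difference between the members, the barrier in electronic energy above the reactant at its lowest located minimum at ωB97M-V/def2-TZVP//B3LYP-D3(BJ)/def2-SVP in the gas phase of the chloro member lies 1.7 kcal/mol below that of the formyl member. On the size of that gap, the blind forecast of 2.0 kcal/mol for the gap by which the chloro member would lie below the other, both barriers taken in electronic energy above the reactant at its lowest located minimum at ωB97M-V/def2-TZVP//B3LYP-D3(BJ)/def2-SVP in the gas phase, came out 0.3 kcal/mol too large, which counts as a hit.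

Next we look at the two breaking bonds in each transition state. The changed group stands next to C5. The bond to ask about is C5-O7, and then C4-C9. The bond orders are of Wiberg's kind, in the IAO basis, at B3LYP-D3(BJ)/def2-SVP. C5-O7 is further along than C4-C9 at the transition state of the chloro member. Turning to the other member, at the transition state of the formyl member, C5-O7 is further along than C4-C9. Along the path, the transition state is central in both members. Setting the two structures side by side on the board, the two members are about the same in the C4-C9 distance, the C5-O7 distance, the mean share of their change in bond order that the two breaking bonds have made and the synchronicity, all at the transition state.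

Where the step ends is the next thing to ask. With carbon dioxide gone and the diene in hand, the reaction energy in electronic energy between the separate, relaxed molecules of the two sides at ωB97M-V/def2-TZVP//B3LYP-D3(BJ)/def2-SVP in the gas phase for the formyl member, -2.3 kcal/mol, and that for the chloro member, -3.0 kcal/mol, are about the same. We finish with the barriers from the method that made the geometries: the barrier in electronic energy above the reactant at its lowest located minimum at B3LYP-D3(BJ)/def2-SVP in the gas phase for the chloro member, 32.1 kcal/mol, is lower than that for the formyl member, 34.5 kcal/mol.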